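`N#C[C:2]#[N+:3][O-:8].COC(=O)[CH:7]=[C:9](C)C`

Both reactions start from the same molecule, `N#C[C:2]#[N+:3][O-:8]`, and both send it onto a carbon-carbon double bond with two methyl groups on C9. In each case C2-C9 forms, O8-C7 forms, C2-N3 drops from a triple to a double bond, and C9-C7 drops to a single bond. The atoms C2, N3, O8, C7 and C9 end up in a five-membered ring, and the cyano group of the starting molecule stays on C2. With their labels, the two reactions are `N#C[C:2]#[N+:3][O-:8].COC(=O)[CH:7]=[C:9](C)C>>COC(=O)[C@@H:7]1[O:8][N:3]=[C:2](C#N)[C:9]1(C)C` and `N#C[C:2]#[N+:3][O-:8].C[C:9](C)=[CH:7]C#N>>C[C:9]1(C)[C:2](C#N)=[N:3][O:8][C@H:7]1C#N`.

One thing differs: the group on C7. In `COC(=O)[CH:7]=[C:9](C)C` it is a methoxycarbonyl group, and in `C[C:9](C)=[CH:7]C#N` it is a cyano group. C7 is an atom that gains a bond, as O8-C7 closes there. C9, at the other end of the double bond, is its neighbour and takes the new bond C2-C9. The group therefore sits directly on a reacting atom.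

How high is the barrier with each group? Does the swap touch O8-C7, the bond that ends on the changed carbon? What happens at C2-C9, one atom away? And where does each reaction finish?

Start with the barrier. What follows is electronic energy at ωB97M-V/def2-TZVP on geometries from B3LYP-D3(BJ)/def2-SVP in the gas phase wherever nothing else is named, with each barrier counted from the separated molecules. For this pair of groups, from the methoxycarbonyl member to the cyano member the barrier in electronic energy above the separated molecules at ωB97M-V/def2-TZVP//B3LYP-D3(BJ)/def2-SVP in the gas phase goes up by 2.7 kcal/mol, from 14.7 kcal/mol to 17.4 kcal/mol.

Now the transition states, each with its ring of five reacting atoms. The bond to look at next is O8-C7, then C2-C9. For each, the questions are how long it is at the transition state and how much of its change in bond order it has made. The bond orders are of Wiberg's kind, in the IAO basis, at B3LYP-D3(BJ)/def2-SVP. On those counts, the two members are about the same in the C2-C9 distance, the O8-C7 distance, the share of its change in bond order that C2-C9 has made and the share of its change in bond order that O8-C7 has made, all at the transition state.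

And the place of the saddle point along the path? In the calculation, the transition state is early in both members.

At the end of the step the ring is closed, and the two starting molecules have become one product. For that finish, the reaction energy in electronic energy between the separate, relaxed molecules of the two sides at ωB97M-V/def2-TZVP//B3LYP-D3(BJ)/def2-SVP in the gas phase for the methoxycarbonyl member, -47.6 kcal/mol, is lower than that for the cyano member, -42.1 kcal/mol.

One more look at the barriers, this time from the geometry calculation itself: the barrier in electronic energy above the separated molecules at B3LYP-D3(BJ)/def2-SVP in the gas phase for the cyano member, 13.5 kcal/mol, is higher than that for the methoxycarbonyl member, 11.3 kcal/mol.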